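As drawn, `C[CH2:8][O:7]N.N/[CH:3]=[CH:1]\N>>C[CH2:8][CH:3](N)[CH:1](N)[O:7]N` places a methyl group on C8, an amino group on O7, and one amino group each on C1 and C3. What changes in this step is this: a carbon-carbon bond forms, a carbon-oxygen bond forms, a carbon-oxygen bond breaks and a carbon-carbon double bond becomes a single bond; the class of this step holds steps that start from two molecules, taken from a public data set and computed anew, that share one pattern of such changes with it. The class takes in which changing bonds share an atom and leaves out all else in a structure; in size the members go up to 10 non-hydrogen atoms.

One molecule is an ethyl group bonded through its methylene carbon C8 to O7, and O7 in turn carries the amino nitrogen, which puts the oxygen of the bond that breaks in a direct bond to nitrogen. The other molecule is a two-carbon alkene with a double bond between C1 and C3, and each of these carbons bears one hydrogen and one amino group. Neither molecule carries a formal charge, and neither contains a ring. Between these two molecules, C8-O7 breaks, C8-C3 forms, O7-C1 forms, and C1-C3 drops to a single bond. At the saddle point the reacting atoms C8, O7, C1 and C3 make up a ring of four atoms. The product is an open chain: C3 now bears an ethyl group and an amino group, and C1 bears an amino group and an aminooxy group bonded through O7.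

The two barriers told here count from the separated molecules; in this class two molecules meet at the saddle point; all at B3LYP-D3(BJ)/def2-SVP, geometries and harmonic frequencies too, as ideal gases at 298.15 K and 1 atm each. From electronic to Gibbs free energy a barrier adds three changes: zero-point energy, thermal enthalpy, and entropy times minus the temperature. For this step the calculation gives 65.2 kcal/mol in electronic energy and 76.6 kcal/mol in free energy: its correction is +11.4 kcal/mol. At the saddle point the two partners travel and tumble as one body; the free motion that is lost shows in the entropy term, +12.6 kcal/mol by itself. Four in five of 170 counted steps of the class show a correction from +9.8 kcal/mol to +14.2 kcal/mol, median +12.6 kcal/mol; this step's correction lies inside that range. To estimate a further step of this class, add 12.6 kcal/mol to its electronic barrier and expect to be within 2.8 kcal/mol, as for at least four in five counted steps. Here: 65.2 kcal/mol plus 12.6 kcal/mol makes 77.8 kcal/mol, against 76.6 kcal/mol computed: 1.2 kcal/mol apart, inside the margin. On the same geometries the more reliable ωB97M-V/def2-TZVP gives this step an electronic barrier of 75.5 kcal/mol.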